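How far does the barrier move between two kinds of calculation when a hydrogen molecule adds across an amide carbonyl, and what do I allow for on a next step of this sort?

Begin with the drawing, `C=CC(C)(N)[C:9](N)=[O:6].[H][H]>>C=CC(C)(N)[CH:9](N)[OH:6]`: the carbonyl carbon C9 carries an amino group and the oxygen O6, and its other neighbour is a carbon that bears a methyl group, an amino group and a vinyl group. In this step, as in every member of its class, a carbon-hydrogen bond forms, a hydrogen-oxygen bond forms, a hydrogen-hydrogen bond breaks and a carbon-oxygen double bond becomes a single bond; the members are steps that start from two molecules, all from a public data set and recomputed here. For the class it counts which bonds change and which of them share an atom, nothing else in the molecules; no member has more than 9 non-hydrogen atoms.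

The organic partner is a primary amide: the nitrogen on C9 carries two hydrogens, and the neighbouring carbon carries none. The other partner, `[H][H]`, is a hydrogen molecule, Ha joined to Hb by its single bond and holding no other atom. Ha-Hb breaks. C9-Hb forms at the carbon end of the carbonyl group, and O6-Ha forms at its oxygen end. C9-O6 drops to a single bond. At the saddle point the reacting atoms C9, O6, Ha and Hb make a ring of four atoms. What is new in the product, `C=CC(C)(N)[CH:9](N)[OH:6]`, is a hydrogen on C9 and a hydroxyl group at O6, which now carries Ha, and C9 has four single bonds.

Electronic energies in the gas phase, barriers from the separated molecules; both levels on geometries from B3LYP-D3(BJ)/def2-SVP. The barrier of this step: 67.3 kcal/mol at B3LYP-D3(BJ)/def2-SVP; 69.4 kcal/mol at ωB97M-V/def2-TZVP; the move, +2.1 kcal/mol. For that change the class's median is +2.1 kcal/mol over 44 steps computed alike; eight of ten lie between +0.9 kcal/mol and +3.1 kcal/mol; this step lies inside that span. What carries over to a next step computed alike is the barrier at B3LYP-D3(BJ)/def2-SVP plus the class's median, with an allowance of 1.2 kcal/mol, as an estimate of the barrier at ωB97M-V/def2-TZVP: eight of ten or more of the counted steps lay inside. This step's own barriers, 67.3 kcal/mol at B3LYP-D3(BJ)/def2-SVP and 69.4 kcal/mol at ωB97M-V/def2-TZVP, differ by 2.1 kcal/mol; adding the median gives 69.4 kcal/mol and leaves 0.0 kcal/mol: within the allowance. This step belongs to the 44 steps counted.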